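A: Start with the drawing: `O=C[C:2]1=[C:8](Cl)[CH2:6][S:1](=O)(=O)[CH2:3]1>>O=C[C:2]([C:8](Cl)=[CH2:6])=[CH2:3].O=[S:1]=O`. S1 carries two oxygens and sits in a five-membered ring between the methylene carbons C3 and C6. C3 is bonded to C2, which bears the aldehyde group, and C6 is bonded to C8, which bears the chlorine. C2 and C8 are joined by the ring's double bond.

B: Which bonds change?

A: Two bonds break, C6-S1 and C3-S1. C8-C2 drops to a single bond. C6-C8 rises to a double bond, and C2-C3 rises to a double bond.

A: The step drawn here, read from left to right, is a cheletropic loss of sulfur dioxide from a 3-sulfolene to a diene.

B: What would one expect from these structures?

A: The forecaster reasoned that a single transition state would carry the step, with no intermediate on the way. It expected the second carbon-sulfur bond to go in the same descent.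

B: And would the two bonds to S1 go at the same pace?

A: The forecaster argued, mistakenly, that density at C3 could spread through C2 into the aldehyde group; C2 is the middle carbon of the allyl unit, so that density could spread to C8 but not into the aldehyde. It thought the chlorine would offer C6 much weaker help. On that reasoning, C3-S1 should break ahead of C6-S1.

B: Where on the way would the saddle sit, and at what height?

A: The transition state should be central, with both bonds stretched and the diene only partly formed. The forecaster reasoned that conjugation of the forming diene with the aldehyde group and the chlorine would bring the barrier below that of the unsubstituted parent.

B: Then to the calculation. Which atoms do we watch?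

A: Unless something else is named, an energy here is an electronic energy at B3LYP-D3(BJ)/def2-SVP in the gas phase, and a barrier is counted from the minimum at the reactant end of the path. Charges are IAO charges and bond orders are Wiberg bond orders in the IAO basis. Take S1 and its neighbours C3 and C6: at 2% of the stretch of the path in which the bonds change the electronic energy at B3LYP-D3(BJ)/def2-SVP in the gas phase is 4.9 kcal/mol above the minimum at the reactant end of the path, with C6-S1 at 1.89 Å (bond order 0.68), C3-S1 at 1.88 Å (0.71).

B: Where does the transition state lie?

A: The transition state lies at 52% of the stretch of the path in which the bonds change. Around S1 there, at 52% of the stretch of the path in which the bonds change the electronic energy at B3LYP-D3(BJ)/def2-SVP in the gas phase is 21.5 kcal/mol above the minimum at the reactant end of the path, with C6-S1 at 2.34 Å (bond order 0.32), C3-S1 at 2.37 Å (0.32). The point at 52% of that stretch is not the path's end: its energy stands 17.7 kcal/mol above the minimum at the product end of the path. The calculation finds a 3.8 kcal/mol reaction energy in electronic energy between the minima at the two ends of the path at B3LYP-D3(BJ)/def2-SVP in the gas phase.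

B: How high is the barrier?

A: The climb comes out as a barrier of 35.5 kcal/mol in electronic energy above the minimum at the reactant end of the path at ωB97M-V/def2-TZVP//B3LYP-D3(BJ)/def2-SVP in the gas phase. Beside it stands a barrier of 21.5 kcal/mol in electronic energy above the minimum at the reactant end of the path at B3LYP-D3(BJ)/def2-SVP in the gas phase. The blind forecast of 30.0 kcal/mol for the barrier in electronic energy above the minimum at the reactant end of the path at B3LYP-D3(BJ)/def2-SVP in the gas phase was 8.5 kcal/mol too high.

B: How far have the bonds come at the saddle?

A: The blind forecast that the transition state would be central holds: judged by how far the bond changes have come at the transition state, 58% on average (under 40% early, over 60% late), the transition state is central; the per cent of the stretch says where it lies on the way, which is another measure.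

B: Do C6-S1 and C3-S1 change together or one after the other?

A: The blind forecast that C3-S1 would change before C6-S1 along the path does not hold: along the path C6-S1 and C3-S1 change together.

B: And the shape of the whole path?

A: The forecast that the path would run in one stage holds: along the path the bonds change in one stage. The def2-SVP basis is too small for the bonds of oxidised sulfur. On the same geometries the more reliable ωB97M-V/def2-TZVP gives this step a reaction energy of +15.6 kcal/mol.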